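The bonds to be made and broken are named by the atom labels of the reaction `C[n:9]1[n:1][n:6][c:3](-c2ccc([N+](=O)[O-])cc2)[n:2]1>>C[N-:9][N+:2]#[C:3]c1ccc([N+](=O)[O-])cc1.[N:1]#[N:6]`. The step drawn here, read from left to right, is a loss of dinitrogen from a 2-substituted tetrazole to a nitrile imine. The left side holds one molecule, `C[n:9]1[n:1][n:6][c:3](-c2ccc([N+](=O)[O-])cc2)[n:2]1`, with a five-membered ring of four nitrogen atoms and one carbon atom. Round the ring, N9 is bonded to N1, N1 to N6, N6 to C3, C3 to N2, and N2 to N9. A methyl group sits on N9, the ring nitrogen between N1 and N2. C3 bears a phenyl ring, and that phenyl ring carries a nitro group para to C3. The right side holds two molecules. One is the open chain `C[N-:9][N+:2]#[C:3]c1ccc([N+](=O)[O-])cc1`, in which N9 has a formal negative charge and N2 a formal positive charge. N2 and C3 are joined there by a triple bond, and the chain has the methyl group at its N9 end and the nitro-bearing phenyl ring at its C3 end. The other is dinitrogen, `[N:1]#[N:6]`, in which N1 and N6 are joined by a triple bond. Two bonds of the ring are gone on the product side: C3-N6 and N9-N1. The product side holds no bond between atoms that are unbonded on the left. Cutting the ring at these two bonds divides its five atoms into the pair N1 and N6 and the chain of N9, N2 and C3. All energies are electronic energies in the gas phase; each reaction energy is taken between the separate, relaxed molecules of the two sides; the geometries come from B3LYP-D3(BJ)/def2-SVP and stay the same at both levels. The reaction energy of this step is 23.8 kcal/mol at B3LYP/def2-SVP, 27.9 kcal/mol at B3LYP-D3(BJ)/def2-SVP, a shift of +4.1 kcal/mol. Among the 274 steps counted for this class, shifts run from +2.9 kcal/mol to +4.3 kcal/mol in eight cases of ten, with a median of +3.6 kcal/mol; this step is among those counted and lies inside that span. For a further step of this class, the reaction energy at B3LYP-D3(BJ)/def2-SVP is estimated as the one at B3LYP/def2-SVP plus 3.6 kcal/mol; the margin is 0.7 kcal/mol (how far the span above reaches from its median); the margin tells how well the one level can stand in for the other in this class, not how accurate either is. On this step: 23.8 kcal/mol plus 3.6 kcal/mol gives 27.4 kcal/mol; the value computed at B3LYP-D3(BJ)/def2-SVP is 27.9 kcal/mol, a gap of 0.5 kcal/mol, inside the margin.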